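`C[C:6](O)=[O:8].C/[N:5]=[N:7]\N`

Look at the bonds that have to be made: N5-C6 forms and N7-O8 forms. These two join `C[C:6](O)=[O:8]` to `C/[N:5]=[N:7]\N` and give `C[N:5]1[N:7](N)[O:8][C:6]1(C)O`. What pays for the new bonds? Read it off the drawings: C6-O8, the carbonyl double bond of the acid, drops to a single bond, and N7-N5, the double bond between the two nitrogen atoms, drops to a single bond as well. C6 keeps its methyl group and its hydroxyl group, N5 keeps its methyl group, and N7 keeps its amino group.

Which atoms take part at the saddle point? N5, C6, O8 and N7, and there the reacting atoms form a ring of four atoms. The saddle point and the minima on both sides of it were optimised at B3LYP-D3(BJ)/def2-SVP; every other level you will meet below is a single point on those geometries.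

Now you need a convention for the energies: unless something else is named, an energy here is an electronic energy at B3LYP-D3(BJ)/def2-SVP in the gas phase, and a barrier is counted from the separated molecules. How high is the climb for this step, and how much does the figure move when the level changes? For the geometry's own level the calculation gives a 50.7 kcal/mol barrier in electronic energy above the separated molecules at B3LYP-D3(BJ)/def2-SVP in the gas phase. What do you get with the next functional? The calculation gives a 55.5 kcal/mol barrier in electronic energy above the separated molecules at M06-2X/def2-TZVP//B3LYP-D3(BJ)/def2-SVP in the gas phase. And with the third one? There it gives a 53.6 kcal/mol barrier in electronic energy above the separated molecules at ωB97M-V/def2-TZVP//B3LYP-D3(BJ)/def2-SVP in the gas phase.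

Set each of these against the starting level, in the same order. According to the calculation, going from B3LYP-D3(BJ)/def2-SVP to M06-2X/def2-TZVP//B3LYP-D3(BJ)/def2-SVP, in electronic energy in the gas phase, raises the barrier, counted from the separated molecules, by 4.8 kcal/mol. For the remaining level, going from B3LYP-D3(BJ)/def2-SVP to ωB97M-V/def2-TZVP//B3LYP-D3(BJ)/def2-SVP, in electronic energy in the gas phase, raises the barrier, counted from the separated molecules, by 2.9 kcal/mol.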